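Start with the bonds, as you always do in this class. Two bonds of `C=[C:7]1[C:1](=O)[NH:4][CH:9]1C` have to go: C9-C7 breaks and N4-C1 breaks. What is drawn differently on the other side? C1-C7 rises to a double bond, and C9-N4 rises to a double bond. Read the drawn ring of the starting molecule: C7, C1, N4 and C9, four atoms, with a methylene group on C7, an oxygen on C1 and a methyl group on C9. Cut the two bonds named above and you hold two molecules, `[H]/[N:4]=[CH:9]\C` and `C=[C:7]=[C:1]=O`. At the saddle point the reacting atoms form a ring of four atoms.

The saddle point and the minima on both sides of it were optimised at B3LYP-D3(BJ)/def2-SVP in the gas phase; each of the other levels you will meet is a single point on those structures. Before any energy you need the convention: barriers are counted from the minimum at the reactant end of the path; unless something else is named they are given in electronic energy, in the gas phase, at B3LYP-D3(BJ)/def2-SVP.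

How high is the climb at the geometry's own level? The calculation finds a 71.2 kcal/mol barrier in electronic energy above the minimum at the reactant end of the path at B3LYP-D3(BJ)/def2-SVP in the gas phase. And where do the two fragments end up? For that you have a 48.9 kcal/mol reaction energy in electronic energy between the minima at the two ends of the path at B3LYP-D3(BJ)/def2-SVP in the gas phase.

Now keep the structures and change the level. What does the next one say about the same climb? Here you get a 74.4 kcal/mol barrier in electronic energy above the minimum at the reactant end of the path at M06-2X/def2-TZVP//B3LYP-D3(BJ)/def2-SVP in the gas phase. As for the shift, set against B3LYP-D3(BJ)/def2-SVP, M06-2X/def2-TZVP//B3LYP-D3(BJ)/def2-SVP raises the barrier, counted from the minimum at the reactant end of the path, by 3.2 kcal/mol, both in electronic energy in the gas phase. The fragments come with a 49.3 kcal/mol reaction energy in electronic energy between the minima at the two ends of the path at M06-2X/def2-TZVP//B3LYP-D3(BJ)/def2-SVP in the gas phase.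

One level is left. What do you read for the barrier there? This time it is a 74.8 kcal/mol barrier in electronic energy above the minimum at the reactant end of the path at ωB97M-V/def2-TZVP//B3LYP-D3(BJ)/def2-SVP in the gas phase. For the two ends of the path the computed value is a 51.0 kcal/mol reaction energy in electronic energy between the minima at the two ends of the path at ωB97M-V/def2-TZVP//B3LYP-D3(BJ)/def2-SVP in the gas phase. And the shift against the level of the geometry? Set against B3LYP-D3(BJ)/def2-SVP, ωB97M-V/def2-TZVP//B3LYP-D3(BJ)/def2-SVP raises the barrier, counted from the minimum at the reactant end of the path, by 3.5 kcal/mol, both in electronic energy in the gas phase.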